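`C/[CH:4]=[CH:2]\[O:3][B:7](C)C.[CH2:6]=[O:1]`

In `C/[CH:4]=[CH:2]\[O:3][B:7](C)C`, C4 carries a methyl group and a hydrogen, C2 carries a hydrogen, and O3 on C2 is bonded to B7, which bears two methyl groups; as drawn, the methyl group on C4 and O3 lie on the same side of the C4-C2 double bond. C6 of the partner, `[CH2:6]=[O:1]`, bears two hydrogens and a double bond to O1. The other side of the arrow is `C[C@@H:4]([CH:2]=[O:3])[CH2:6][O:1][B:7](C)C`. The step drawn here, read from left to right, is an aldol addition of a boron enolate to an aldehyde over a ring of six in which boron passes from the enolate's oxygen to the aldehyde's. Of the two molecules on the left, the first is the boron enolate of propanal, and the second is formaldehyde. On the product side, C4-C6 and B7-O1 are new, and O3-B7 is gone. C4-C2 drops to a single bond, C2-O3 rises to a double bond, and O1-C6 drops to a single bond. The product is an aldehyde with C2 as its carbonyl carbon, and C6 links C4 to O1, which holds B7. C4 there bears four different groups, a methyl group, a hydrogen, C2 and C6, and is a stereocentre with the one configuration drawn. The two levels differ in how the energy is computed, not in the structures: the geometries are those of B3LYP-D3(BJ)/def2-SVP; by reaction energy is meant the difference between the separate, relaxed molecules of the two sides; all energies are electronic energies in the gas phase. The reaction energy of this step is -31.3 kcal/mol at B3LYP-D3(BJ)/def2-SVP, -26.4 kcal/mol at B3LYP-D3(BJ)/def2-TZVP, a shift of +4.9 kcal/mol. In this class, with 54 steps counted, the shift has its median at +4.9 kcal/mol; +3.9 kcal/mol to +5.6 kcal/mol holds eight of ten; this step is among those counted and lies inside that span. On a further step of the class, add 4.9 kcal/mol to its reaction energy at B3LYP-D3(BJ)/def2-SVP to estimate the one at B3LYP-D3(BJ)/def2-TZVP, give or take 1.0 kcal/mol (how far that span reaches from its median); the margin tells how well the one level can stand in for the other in this class, not how accurate either is. On this step -31.3 kcal/mol plus 4.9 kcal/mol gives -26.4 kcal/mol, which is the value computed at B3LYP-D3(BJ)/def2-TZVP to the tenth.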